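`C[N+:1](C)(C)[N-:4][C:9](=[O:2])[C:5]1(C=O)CC1`

The single change between the two structures is the group on C5: the formyl member starts from `C[N+:1](C)(C)[N-:4][C:9](=[O:2])[C:5]1(C=O)CC1`, the methoxycarbonyl member from `COC(=O)[C:5]1([C:9](=[O:2])[N-:4][N+:1](C)(C)C)CC1`. Nothing else differs. Both structures contain a three-membered carbon ring. C5 belongs to that ring and also carries the carbonyl carbon C9, which is joined to O2 and to the negatively charged N4; N4 is bonded to the positively charged N1, which bears three methyl groups.

The step as drawn for the formyl member is `C[N+:1](C)(C)[N-:4][C:9](=[O:2])[C:5]1(C=O)CC1>>C[N:1](C)C.O=C[C:5]1([N:4]=[C:9]=[O:2])CC1`, and its counterpart for the methoxycarbonyl member is `COC(=O)[C:5]1([C:9](=[O:2])[N-:4][N+:1](C)(C)C)CC1>>COC(=O)[C:5]1([N:4]=[C:9]=[O:2])CC1.C[N:1](C)C`. C5-C9 breaks, C5-N4 forms and N4-N1 breaks, and C9-N4 rises to a double bond. The varied group therefore stands directly on a reacting atom, the carbon where one bond forms and another breaks. What does the exchange of this group do to the barrier? How far has each bond at C5 come at the transition state, measured against N4-N1? Where does each member end?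

The level is ωB97M-V/def2-TZVP//B3LYP-D3(BJ)/def2-SVP in the gas phase, the energies are given in electronic energy and a barrier is counted from the reactant at its lowest located minimum, unless something else is named. With the group exchanged on C5, from the formyl member to the methoxycarbonyl member the barrier in electronic energy above the reactant at its lowest located minimum at ωB97M-V/def2-TZVP//B3LYP-D3(BJ)/def2-SVP in the gas phase goes down by 3.1 kcal/mol, from 41.3 kcal/mol to 38.2 kcal/mol.

The charges are IAO charges and the bond orders are of Wiberg's kind, in the IAO basis, at B3LYP-D3(BJ)/def2-SVP. The bond to ask about next is C5-N4, the one that forms at the carbon carrying the varied group. The calculation finds that at the transition state of the formyl member, C5-N4 is less advanced than N4-N1, and that at the transition state of the methoxycarbonyl member, N4-N1 is further along than C5-N4. The other bond at this carbon is C5-C9, the one that breaks. In the optimised structures, at the transition state of the formyl member, N4-N1 is further along than C5-C9, and N4-N1 is further along than C5-C9 at the transition state of the methoxycarbonyl member.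

Where does the saddle point stand on the path? The transition state is central in both members. And the progress of each bond, with the charges on the reacting atoms? The two members are about the same in the share of its change in bond order that C5-N4 has made, the share of its change in bond order that C5-C9 has made, the share of its change in bond order that N4-N1 has made, the charge on C5, the charge on C9, the charge on N4 and the charge on N1, all at the transition state.

The step ends in separate molecules: the amine `CN(C)C` on each side, with `O=C=NC1(C=O)CC1` for the formyl member and `COC(=O)C1(N=C=O)CC1` for the methoxycarbonyl member. Setting these ends side by side, the reaction energy in electronic energy between the separate, relaxed molecules of the two sides at ωB97M-V/def2-TZVP//B3LYP-D3(BJ)/def2-SVP in the gas phase for the formyl member, -12.3 kcal/mol, is higher than that for the methoxycarbonyl member, -15.1 kcal/mol. For the method that supplied the geometries, the barrier in electronic energy above the reactant at its lowest located minimum at B3LYP-D3(BJ)/def2-SVP in the gas phase for the methoxycarbonyl member, 34.1 kcal/mol, is lower than that for the formyl member, 37.8 kcal/mol.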